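Look at `O=[C:9](OO)[CH2:5][CH:3](O)[C:8](=O)O` and think along with someone who has only the drawing. The forecaster saw a two-carbon unit, C3 and C5, that would leave as the enol `C=CO`. The forecaster pictured the two carbonyl carbons at its ends joining up across a four-membered array. You can read the bookkeeping off the drawn reaction, `O=[C:9](OO)[CH2:5][CH:3](O)[C:8](=O)O>>O[CH:3]=[CH2:5].O=[C:9](OO)[C:8](=O)O`. C3-C8 breaks, C5-C9 breaks, C9-C8 forms, and C3-C5 gains double-bond character. No hydrogen changes its place.

How costly should such an exchange be? The forecaster reasoned that a thermal swap of sigma bonds in so tight a ring would be orbitally disfavoured, and it reasoned that the price would be paid in the barrier. The hydroxyl group on C3 was thought to help only a little. The forecaster judged that joining two carbonyl carbons would carry no strong drive, and it thought the peroxyacid oxygens would lend no assistance. Where would the transition state sit? The forecaster assumed an energy balance close to even, so it expected a saddle point near the middle of the coordinate. And the distances? The forecaster expected C5-C9 to be clearly stretched at the saddle point. It thought C9-C8 would be somewhat closer than that, since the ring closure should already pull the two carbonyl carbons toward each other.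

Now you can turn to the computed structure, beginning with the geometry. Take the new bond between the carbonyl carbons: the optimised saddle point has C9-C8 measuring 1.90 Å at the transition state, set against C9-C8 measuring 1.53 Å at the product end of the path. On that distance, the blind forecast of 2.05 Å for C9-C8 at the transition state came out 0.15 Å too long, which counts as a hit.

What about the bond from the methylene carbon to the peroxyacid carbon? It starts with C5-C9 measuring 1.51 Å at the reactant end of the path, and the saddle point shows C5-C9 measuring 1.52 Å at the transition state. The forecast of 2.15 Å for C5-C9 came out 0.63 Å too long. The third bond of the set completes the geometry: C3-C8 at the transition state, 2.31 Å, is longer than C5-C9, 1.52 Å.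

How far has each bond come? A word on the measure: bond orders are Wiberg bond orders in the IAO basis and charges are IAO charges, at B3LYP-D3(BJ)/def2-SVP. By that measure C9-C8 has covered 55% of the way to its product bond order at the transition state, and C3-C8 has covered 79% of the way to its product bond order. For the remaining bond, C5-C9 has covered 5% of the way to its product bond order. As for the course of the path, the path runs in two stages through a single transition state, with no minimum between them. You also have the mean: on average the three forming and breaking bonds stand at 46% of their change in bond order at the transition state. Regarding the place of the saddle point on the coordinate, the blind forecast that the transition state would be central holds: this is a central transition state.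

That leaves the energy, and you need the convention for it: what follows is electronic energy at ωB97M-V/def2-TZVP on geometries from B3LYP-D3(BJ)/def2-SVP in the gas phase wherever nothing else is named, with each barrier counted from the minimum at the reactant end of the path. Between the two ends the calculation finds a 26.6 kcal/mol reaction energy in electronic energy between the minima at the two ends of the path at ωB97M-V/def2-TZVP//B3LYP-D3(BJ)/def2-SVP in the gas phase. At this level, and between these minima, the step lies further uphill than the near-even balance the forecaster assumed. How high is the climb? The saddle point stands for an 86.9 kcal/mol barrier in electronic energy above the minimum at the reactant end of the path at ωB97M-V/def2-TZVP//B3LYP-D3(BJ)/def2-SVP in the gas phase. Here the blind forecast of 68.0 kcal/mol for the barrier in electronic energy above the minimum at the reactant end of the path at ωB97M-V/def2-TZVP//B3LYP-D3(BJ)/def2-SVP in the gas phase came out 18.9 kcal/mol too low.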